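Look first at what sits on the reacting atoms in this drawing: `[Cl:2][C:9][Cl:5].CC(C)(c1cccc(C#N)c1)[C:7]#[CH:1]>>CC(C)(c1cccc(C#N)c1)[C:7]1=[CH:1][C@@:9]1([Cl:2])[Cl:5]`. As drawn, from left to right, this step is an addition of a singlet carbene to an alkyne (a cyclopropene forms).

What are the two molecules on the reactant side? One is dichlorocarbene, `[Cl:2][C:9][Cl:5]`: its carbon, C9, is bonded to Cl2 and Cl5 and to nothing else. The other is a terminal alkyne, `[CH:1]#[C:7]C(C)(C)c1cccc(C#N)c1`. Are its two alkyne carbons alike? You can see at once that they are not. C1 stands at the end of the triple bond and bears a hydrogen. C7, its neighbour, bears a carbon substituent. That substituent carbon carries two methyl groups and a benzene ring, and it has no hydrogen of its own. The benzene ring has a cyano group in the meta position.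

And on the product side? You find one molecule, the cyclopropene `CC(C)([C:7]1=[CH:1][C:9]1([Cl:2])[Cl:5])c1cccc(C#N)c1`. Which bonds are new? There are two, C9-C1 and C9-C7, and both start at the carbene carbon. C1, C7 and C9 now make up the new ring. Which bonds are gone? None is drawn as breaking. C1-C7, a triple bond in the alkyne, is drawn as a double bond in the cyclopropene. What does C9 look like now? It has four bonds: two to chlorine, one to C1 and one to C7.

The energies are electronic, in the gas phase; the two levels differ in how the energy is computed, not in the structures: the geometries are those of B3LYP-D3(BJ)/def2-SVP; a reaction energy is the difference between the separate, relaxed molecules of the two sides. At M06-2X/def2-TZVP this step's reaction energy is -70.3 kcal/mol; at ωB97M-V/def2-TZVP it is -67.8 kcal/mol, a shift of +2.5 kcal/mol. For this class (239 counted steps), the same change of level shifts the reaction energy by +2.7 kcal/mol in the median, by +1.9 kcal/mol to +3.4 kcal/mol in eight of ten; this step is among those counted and lies inside that span. Given a further step of the class, the reaction energy at ωB97M-V/def2-TZVP is estimated as the one at M06-2X/def2-TZVP plus 2.7 kcal/mol; 0.8 kcal/mol is the margin, that span's farthest reach from its median; such a margin covers the move from one level to the other and says nothing of the error left at the second. For this step the rule yields -70.3 kcal/mol plus 2.7 kcal/mol, that is -67.6 kcal/mol, where ωB97M-V/def2-TZVP gives -67.8 kcal/mol; the difference, 0.2 kcal/mol, is inside the margin.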